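Reacting atoms as drawn in `CS[C:1](=[S:3])[O:2][CH2:7][C@@H:9](C)F>>CS[C:1]([SH:3])=[O:2].C[C:9](F)=[CH2:7]`: C1 is a thiocarbonyl carbon carrying a methylthio group, a double bond to S3 and a single bond to O2, and O2 links it to the methylene carbon C7.

As drawn, from left to right, this step is a Chugaev elimination.

The reactant is a xanthate ester of a fluorinated primary alcohol. C7 bears two hydrogens and joins O2 to C9. C9 is a stereocentre, and it bears a methyl group, a fluorine and H9, the one hydrogen on that carbon. The hydrogens on C7 take no part in the bond changes. The methylthio group stays on C1, and the methyl group and the fluorine stay on C9.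

Start with the hydrogen: the H9-C9 bond breaks and the H9-S3 bond forms, which puts on the sulfur the hydrogen that came from the β carbon of the alkyl chain. The C7-O2 bond breaks as well, and that separates the alkyl part from the xanthate oxygen. C9-C7 rises to a double bond. O2-C1 rises to a double bond, and C1-S3 drops to a single bond. At the saddle point the reacting atoms form a ring of six atoms: S3, C1, O2, C7, C9 and H9.

One molecule becomes two. New in `CS[C:1](=[O:2])[SH:3]` are the carbonyl at C1 and the thiol group at S3. New in `[CH2:7]=[C:9](C)F` is the carbon-carbon double bond, with a methylene end at C7, and C9 is now an alkene carbon and no stereocentre.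

The geometries come from B3LYP-D3(BJ)/def2-SVP; the barriers, electronic energies in the gas phase, count from the reactant at its lowest located minimum. Between M06-2X/def2-TZVP and ωB97M-V/def2-TZVP this step's barrier moves by -2.3 kcal/mol: from 51.7 kcal/mol to 49.4 kcal/mol. In its class, 105 steps computed alike, the same change comes to -1.6 kcal/mol in the median and to between -2.0 kcal/mol and -1.1 kcal/mol in eight of ten: this step lies under the lower end of that span. A next step of this class computed alike: its barrier at M06-2X/def2-TZVP plus the class's median, give or take 0.5 kcal/mol, is what to expect at ωB97M-V/def2-TZVP: it held in eight of ten or more of these steps. For this step the sum did not come within the allowance: 50.1 kcal/mol, 0.7 kcal/mol from its barrier at ωB97M-V/def2-TZVP; taken as it is, the barrier at M06-2X/def2-TZVP misses that at ωB97M-V/def2-TZVP by 2.3 kcal/mol; this step is itself among the 105 steps counted.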